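A: Start from the drawings. The methyl member is `C[N:5]([NH2:6])[CH:3](C)[C:1](=O)O`, the acetyl member `CC(=O)[N:5]([NH2:6])[CH:3](C)[C:1](=O)O`. In each, C3 carries a methyl group, the carboxyl carbon C1 and N5. N5 is joined to N6, and N6 holds H6.

B: And the whole change?

A: `C[N:5]([NH2:6])[CH:3](C)[C:1](=O)O>>[H]/[N:6]=[N+:5](/C)[CH-:3]C.O=[CH:1]O` for the methyl member. C1-H6 forms, C3-C1 breaks and N6-H6 breaks. Formic acid leaves, and the other fragment is drawn with a positive N5 and a negative C3. The reacting atoms form a ring of five atoms at the transition state.

B: Where does the varied group sit?

A: On N5. As drawn, N5 gains and gives up no bond, but it is bonded to C3 and to N6, and each of these gives one up.

B: What would one say from the structures alone?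

A: The forecaster reasoned that N5 must lend its lone pair to N6 and end up cationic. A methyl group was expected to ease that charge and to leave the lone pair available. The forecaster argued that the acetyl carbonyl already ties up the N5 lone pair in amide conjugation, and it reasoned that this conjugation would be given up along the path. It also thought that an acyl group beside a growing positive charge should hurt. The forecaster judged that C3 would get no help from the carbonyl. The methyl member was expected to have the lower barrier, by a noticeable margin.

B: Conventions, please.

A: For all energies, the level is ωB97M-V/def2-TZVP//B3LYP-D3(BJ)/def2-SVP in the gas phase and the energies are given in electronic energy, unless something else is named; a barrier is counted from the minimum at the reactant end of the path. On the order of the two: the blind forecast that the methyl member would have the lower barrier holds: the barrier in electronic energy above the minimum at the reactant end of the path at ωB97M-V/def2-TZVP//B3LYP-D3(BJ)/def2-SVP in the gas phase for the acetyl member, 74.0 kcal/mol, is higher than that for the methyl member, 62.1 kcal/mol.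

B: How wide is the gap?

A: In the calculation, the barrier in electronic energy above the minimum at the reactant end of the path at ωB97M-V/def2-TZVP//B3LYP-D3(BJ)/def2-SVP in the gas phase of the acetyl member lies 11.9 kcal/mol above that of the methyl member. The blind forecast of 6.0 kcal/mol for the gap by which the methyl member would lie below the other, both barriers taken in electronic energy above the minimum at the reactant end of the path at ωB97M-V/def2-TZVP//B3LYP-D3(BJ)/def2-SVP in the gas phase, came out 5.9 kcal/mol too small.

B: Now the saddle points. What is the yardstick for the bonds?

A: Throughout, by bond order is meant the Wiberg bond order in the IAO basis, at B3LYP-D3(BJ)/def2-SVP. The next bond to ask about is N6-H6, one atom from the varied group. The calculation finds that N6-H6 has made 55% of its change in bond order at the transition state of the methyl member, and N6-H6 has made 60% of its change in bond order at the transition state of the acetyl member.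

B: How do the three bonds stand within each member?

A: C1-H6, C3-C1 and N6-H6 are about equally far along at the transition state of the methyl member. Likewise, at the transition state of the acetyl member, C1-H6, C3-C1 and N6-H6 are about equally far along.

B: And side by side?

A: The two members are about the same in the mean share of their change in bond order that the three forming and breaking bonds have made, the share of its change in bond order that C1-H6 has made, the share of its change in bond order that C3-C1 has made and the synchronicity, all at the transition state.

B: Where does the step end?

A: At the product end, the reaction energy in electronic energy between the minima at the two ends of the path at ωB97M-V/def2-TZVP//B3LYP-D3(BJ)/def2-SVP in the gas phase for the methyl member, 32.5 kcal/mol, is lower than that for the acetyl member, 48.5 kcal/mol.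

B: What does the level of the geometries give for the barriers?

A: The methyl member has a 56.2 kcal/mol barrier in electronic energy above the minimum at the reactant end of the path at B3LYP-D3(BJ)/def2-SVP in the gas phase for the methyl member. The acetyl member has a 68.5 kcal/mol barrier in electronic energy above the minimum at the reactant end of the path at B3LYP-D3(BJ)/def2-SVP in the gas phase for the acetyl member.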